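A: Start with the reactant, `CC(=O)[C:9]1=[CH:6][CH:4]=[CH:5][C@H:8]1[Si:7](C)(C)C`. It is a five-membered ring in which C8 carries a hydrogen and the trimethylsilyl group, and the neighbouring ring atom C9 carries the acetyl group.

B: And the full step, with labels?

A: It is `CC(=O)[C:9]1=[CH:6][CH:4]=[CH:5][C@H:8]1[Si:7](C)(C)C>>CC(=O)[C@:9]1([Si:7](C)(C)C)[CH:6]=[CH:4][CH:5]=[CH:8]1`.

B: So what changes?

A: Si7-C8 breaks and Si7-C9 forms. Around the ring, C8-C5 and C6-C4 rise to double bonds, while C9-C6 and C4-C5 drop to single bonds.

As drawn, from left to right, this step is a [1,5]-sigmatropic shift of a silyl group around a cyclopentadiene ring.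

B: What should one expect for the barrier from the structures alone?

A: The forecaster reasoned that the large diffuse valence orbitals of silicon could bridge C8 and C9 at once. It expected an easy shift from that.

B: And for the two ends of the step?

A: The acetyl group should be conjugated with the diene in the reactant. That conjugation should be lost in the product, where the acetyl group would sit on the saturated C9. The forecaster expected an uphill step. It thought that silicon on a saturated carbon would offset part of the loss.

B: How high is the barrier, then?

A: Barriers are counted from the reactant at its lowest located minimum; unless something else is named they are given in electronic energy, in the gas phase, at ωB97M-V/def2-TZVP//B3LYP-D3(BJ)/def2-SVP. The calculation finds a 13.2 kcal/mol barrier in electronic energy above the reactant at its lowest located minimum at ωB97M-V/def2-TZVP//B3LYP-D3(BJ)/def2-SVP in the gas phase.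

The blind forecast of 15.0 kcal/mol for the barrier in electronic energy above the reactant at its lowest located minimum at ωB97M-V/def2-TZVP//B3LYP-D3(BJ)/def2-SVP in the gas phase came out 1.8 kcal/mol too high, which counts as a hit.

B: And beyond the bare electronic energy?

A: Zero-point energy brings a 13.1 kcal/mol barrier in electronic energy with zero-point energy above the reactant at its lowest located minimum at ωB97M-V/def2-TZVP//B3LYP-D3(BJ)/def2-SVP in the gas phase. Next comes a 12.6 kcal/mol barrier in enthalpy above the reactant at its lowest located minimum at ωB97M-V/def2-TZVP//B3LYP-D3(BJ)/def2-SVP in the gas phase.

B: What is the free energy of activation, strictly?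

A: It is the gap between the transition state and the reactant that governs the rate, at a stated temperature and standard state. Here the harmonic treatment yields a 14.4 kcal/mol barrier in free energy (harmonic, 1 atm) above the reactant at its lowest located minimum at ωB97M-V/def2-TZVP//B3LYP-D3(BJ)/def2-SVP in the gas phase. Going from electronic energy to free energy (harmonic, 1 atm) at B3LYP-D3(BJ)/def2-SVP in the gas phase raises the barrier, counted from the reactant at its lowest located minimum, by 1.2 kcal/mol. Changing the standard state brings a 14.4 kcal/mol barrier in free energy (harmonic, 1 M) above the reactant at its lowest located minimum at ωB97M-V/def2-TZVP//B3LYP-D3(BJ)/def2-SVP in the gas phase.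

B: And the low modes?

A: Their treatment yields a 14.0 kcal/mol barrier in free energy (low modes after Grimme, 1 atm) above the reactant at its lowest located minimum at ωB97M-V/def2-TZVP//B3LYP-D3(BJ)/def2-SVP in the gas phase. With the other standard state, the calculation has a 14.0 kcal/mol barrier in free energy (low modes after Grimme, 1 M) above the reactant at its lowest located minimum at ωB97M-V/def2-TZVP//B3LYP-D3(BJ)/def2-SVP in the gas phase.

B: From where else can the count begin?

A: From the path itself, which has a 13.3 kcal/mol barrier in electronic energy above the minimum at the reactant end of the path at ωB97M-V/def2-TZVP//B3LYP-D3(BJ)/def2-SVP in the gas phase.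

B: Where does the step lead?

A: The calculation has a reaction energy of 5.4 kcal/mol in electronic energy between the minima at the two ends of the path at B3LYP-D3(BJ)/def2-SVP in the gas phase. The path shows a reaction energy of 3.3 kcal/mol in electronic energy between the minima at the two ends of the path at ωB97M-V/def2-TZVP//B3LYP-D3(BJ)/def2-SVP in the gas phase. The reaction has a reaction energy of 3.2 kcal/mol in electronic energy between the separate, relaxed molecules of the two sides at ωB97M-V/def2-TZVP//B3LYP-D3(BJ)/def2-SVP in the gas phase.

The blind forecast of 4.0 kcal/mol for the reaction energy in electronic energy between the separate, relaxed molecules of the two sides at ωB97M-V/def2-TZVP//B3LYP-D3(BJ)/def2-SVP in the gas phase came out 0.8 kcal/mol too high, which counts as a hit.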